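`O=c1o[cH:3][c:7](C(F)(F)F)[cH:9][cH:4]1.CC(C)(C)[C:1]#[CH:5]>>CC(C)(C)[C:1]1=[CH:5][C@H:4]2C(=O)O[C@@H:3]1[C:7](C(F)(F)F)=[CH:9]2`

`O=c1o[cH:3][c:7](C(F)(F)F)[cH:9][cH:4]1.c1coc([C:1]#[CH:5])c1>>O=C1O[C@H:3]2[C:7](C(F)(F)F)=[CH:9][C@@H:4]1[CH:5]=[C:1]2c1ccco1`

Each of the two reactions drawn here, read from left to right, is a Diels-Alder reaction of a 2-pyrone with an alkyne.

Both the tert-butyl member and the 2-furyl member start from one pyrone: a six-membered ring of one oxygen, a carbonyl carbon beside that oxygen, and four further carbons. Of these four, C3 is bonded to the ring oxygen and C4 to the carbonyl carbon, and the chain C3, C7, C9, C4 is the diene, with C3 and C4 as its ends. C7 carries a trifluoromethyl group. The partner in each member is an alkyne with a hydrogen on C5 and one substituent on C1. Two bonds form, C4-C5 and C3-C1, and none breaks. C7-C3 and C4-C9 each drop to a single bond, C9-C7 rises to a double bond, and C5-C1 drops from a triple to a double bond. The one group that is changed is the substituent on C1: a tert-butyl group in the tert-butyl member, and in the 2-furyl member a furan ring attached through the carbon beside its oxygen. This group therefore sits directly on an atom that gains a bond. Each product is a bicyclic lactone with C3 and C4 as bridgeheads, joined by three two-atom bridges: the ring oxygen with the carbonyl carbon, C7 with C9, now doubly bonded, and C1 with C5, also doubly bonded.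

Both media are asked on one set of geometries, optimised in the gas phase; no lower barrier is named where the two lie within 1.0 kcal/mol; the two barriers have one kind of zero: the separated molecules; the kind of energy and the level stay the same throughout: electronic energy, at B3LYP-D3(BJ)/def2-SVP.

The barriers in the gas phase are 17.6 kcal/mol for the tert-butyl member and 15.9 kcal/mol for the 2-furyl member: the 2-furyl member has the lower one, by 1.7 kcal/mol.

In a conductor-like polarizable continuum model of acetonitrile the barrier is 18.7 kcal/mol for the tert-butyl member and 17.5 kcal/mol for the 2-furyl member; between the two lies a gap of 1.2 kcal/mol, the 2-furyl member being the lower.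

The change from the gas phase to the conductor-like model of acetonitrile moves the tert-butyl member's barrier by +1.1 kcal/mol and the 2-furyl member's by +1.6 kcal/mol; the gap between the two, counted as the 2-furyl member's barrier less the tert-butyl member's, changes from -1.7 kcal/mol to -1.2 kcal/mol, by 0.5 kcal/mol.

Over 533 counted pairs, made of 315 reactions of this class, a barrier's move has a median size of 1.2 kcal/mol, a gap's move one of 0.5 kcal/mol, and eight of ten gaps move by no more than 0.9 kcal/mol; the order that is called in the gas phase, in 344 pairs, stands in the conductor-like model of acetonitrile in 308, is turned round in none and is too close to call in 36; this pair is among those counted.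

For a further pair of this class, carry the gap over from the gas phase to the conductor-like model of acetonitrile unchanged and allow 0.9 kcal/mol, which covers eight cases of ten; the barriers themselves move at least twice as far: 1.2 kcal/mol in the median against 0.5 kcal/mol; how true the continuum model is lies outside these numbers.

This pair's gap moves by 0.5 kcal/mol, within the 0.9 kcal/mol that eight of ten keep; the order of the two holds, with the 2-furyl member the lower in the gas phase as in the conductor-like model of acetonitrile.

How often such an estimate holds was counted on some computed cases of the class; for further cases it may hold less often.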